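At the reactant end of the path there are still two separate molecules, and no bond has started to change: `Cl[C:7]#[N+:4][N-:8]c1ccccc1.COC[C:2]#[N:6]>>COC[c:2]1[n:8](-c2ccccc2)[n:4][c:7](Cl)[n:6]1`. As drawn, from left to right, this step is a 1,3-dipolar cycloaddition of a nitrile imine to a nitrile.

Reading this as a synthetic chemist, I take the left side one molecule at a time. The nitrile imine `Cl[C:7]#[N+:4][N-:8]c1ccccc1` offers three reacting atoms in a row: C7, N4 and N8. C7 carries the chlorine and is drawn with a triple bond to N4. N4 carries the formal plus charge and has no substituent of its own; its other neighbour is N8. N8 carries the formal minus charge and the phenyl ring. The nitrile `COC[C:2]#[N:6]` brings two reacting atoms, C2 and N6, joined by a triple bond. N6 is the bare end of that nitrile. C2 carries a methylene group, and that methylene carries a methoxy group, so the ether oxygen stands one carbon away from the reacting carbon.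

Now the bookkeeping. Two new bonds are needed to reach the right side. C7-N6 forms, joining the chlorine-bearing carbon to the nitrile nitrogen. N8-C2 forms, joining the phenyl-bearing nitrogen to the nitrile carbon. Nothing leaves: every atom of both reactants turns up in the product `COC[c:2]1[n:6][c:7](Cl)[n:4][n:8]1-c1ccccc1`, and no bond is drawn as broken. C7-N4 and N6-C2, the two triple bonds as drawn on the left, remain as connections in the new ring, and so does N4-N8. The formal charges of the left side are gone in the drawn product.

The product ring has five atoms, three of them nitrogen: C2, N8, N4, C7 and N6 in that order around it, with N6 closing back to C2. The substituents come through unchanged: the chlorine stays on C7, the phenyl ring on N8 and the methoxymethyl group on C2. N4 and N6 end up as ring nitrogens that carry no group. C2 and C7 are both bonded to N6, so the nitrile nitrogen ends up between the two ring carbons. At the saddle point the reacting atoms form a ring of five atoms.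

A bond's progress is the share made of its change in Wiberg bond order from end to end of the path; the energies, electronic, in the gas phase, at B3LYP-D3(BJ)/def2-SVP, count from the complex of the two partners. This step's barrier is 8.9 kcal/mol and its reaction energy -75.0 kcal/mol. The saddle point in numbers: C7-N6 2.13 Å (bond order 0.26) and N8-C2 2.36 Å (bond order 0.18). On the mean the two forming bonds have come 17% of their way at the saddle point; the 47 steps of its class computed alike show a median of 17%, eight of ten between 15% and 18%: this step lies at that median. Of these steps the half with a reaction energy of -78.0 kcal/mol or under has its saddle points at a median of 17%, the other half at 17%: within a point of each other: in this class the two halves do not part; this step is of the less downhill half. Beside two other classes computed alike, from the most downhill on, each with its median reaction energy and the median of how far the bonds have come at its saddle points: this step's class, 47 steps: -78.0 kcal/mol, 17%; a Diels-Alder reaction of a 2-pyrone with an alkene, 34 steps: -13.6 kcal/mol, 40%; a 1,5-electrocyclisation of a vinyldiazo compound to a 3H-pyrazole, 73 steps: -2.4 kcal/mol, 41%. Eight of ten or more of the steps of this step's class keep within 2 points of its median; allow for as much on a next step of the class. At the more reliable ωB97M-V/def2-TZVP the median reaction energy for the Diels-Alder reaction of a 2-pyrone with an alkene would be about -21 kcal/mol in place of -13.6 kcal/mol. At ωB97M-V/def2-TZVP the median reaction energy for the 1,5-electrocyclisation of a vinyldiazo compound to a 3H-pyrazole would be about -9 kcal/mol in place of -2.4 kcal/mol.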